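Both reactions open the same kind of molecule, a four-membered ring ketone with one fluorine on its saturated ring carbon. The 4-pyridyl case, `O=[C:4]1[CH:3]=[C:1](c2ccncc2)[C@@H:8]1F>>O=[C:4]=[CH:3]/[C:1](c1ccncc1)=[CH:8]\F`, shows the atoms involved, and the 2-furyl case uses the same labels. In each, C4-C8 breaks, C4-C3 rises to a double bond, C1-C8 rises to a double bond, and C3-C1 drops to a single bond. The ring is gone, and an open chain remains, with C4 doubly bonded to both the oxygen and C3, and with the fluorine on C8.

One group differs. On C1, one member carries a 4-pyridyl group, and the other, `O=[C:4]1[CH:3]=[C:1](c2ccco2)[C@@H:8]1F`, carries a 2-furyl group. C1 is neither end of the breaking bond, but it is bonded to C8, which is one end, and both of its ring bonds change order. The group therefore sits on an atom of the reacting framework, right next to the bond that breaks. What does this exchange do to the barrier? Does it alter the breaking bond at the saddle point? Where does each reaction end?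

The barrier comes before the rest. Unless something else is named, an energy here is an electronic energy at ωB97M-V/def2-TZVP on geometries from B3LYP-D3(BJ)/def2-SVP in the gas phase, and a barrier is counted from the reactant at its lowest located minimum. The calculation gives a 36.9 kcal/mol barrier in electronic energy above the reactant at its lowest located minimum at ωB97M-V/def2-TZVP//B3LYP-D3(BJ)/def2-SVP in the gas phase for the 4-pyridyl member. Beside it stands a 37.9 kcal/mol barrier in electronic energy above the reactant at its lowest located minimum at ωB97M-V/def2-TZVP//B3LYP-D3(BJ)/def2-SVP in the gas phase for the 2-furyl member. Set side by side, the barrier in electronic energy above the reactant at its lowest located minimum at ωB97M-V/def2-TZVP//B3LYP-D3(BJ)/def2-SVP in the gas phase of the 2-furyl member lies 1.1 kcal/mol above that of the 4-pyridyl member.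

The next thing to examine is each member's saddle point, and the bond to ask about is C4-C8. How long is it there, and what share of its change in bond order has it made? The bond orders are of Wiberg's kind, in the IAO basis, at B3LYP-D3(BJ)/def2-SVP. In the optimised structures, the two members are about the same in the C4-C8 distance and the share of its change in bond order that C4-C8 has made, all at the transition state. As for the position along the path, the transition state is central in both members.

Then comes the end of the step, the open chain in each member. Between the relaxed molecules, the reaction energy in electronic energy between the separate, relaxed molecules of the two sides at ωB97M-V/def2-TZVP//B3LYP-D3(BJ)/def2-SVP in the gas phase for the 2-furyl member, 1.3 kcal/mol, is higher than that for the 4-pyridyl member, -1.3 kcal/mol.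

The energies from the geometry optimisations themselves offer one further comparison: the barrier in electronic energy above the reactant at its lowest located minimum at B3LYP-D3(BJ)/def2-SVP in the gas phase for the 4-pyridyl member, 33.8 kcal/mol, and that for the 2-furyl member, 34.4 kcal/mol, are about the same.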